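Which groups sit on or next to the reacting atoms? The reaction as drawn is `CC(C)/[CH:6]=[S+:5]/[O-:1].c1csc([CH:4]=[CH2:8])c1>>CC(C)[C@@H:6]1[S:5][O:1][CH2:8][C@@H:4]1c1cccs1`. In the left-hand molecule, C6 carries one hydrogen and an isopropyl group, and a double bond joins it to S5. S5 bears a formal positive charge and holds O1, which bears a formal negative charge and has no other neighbour. In the partner, C4 carries one hydrogen and a thiophene ring, attached through the ring carbon next to the ring sulfur. C8 is a methylene end, with two hydrogens and the double bond to C4.

The step drawn here, read from left to right, is a 1,3-dipolar cycloaddition of a sulfine (a thiocarbonyl oxide) to an alkene.

Which atoms meet? Two bonds form. C6-C4 is a new bond between the carbon end of the sulfine and the alkene carbon that carries the thiophene ring. O1-C8 is a new bond between the oxygen end of the sulfine and the methylene end of the alkene.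

What becomes of the two double bonds? C6-S5 drops to a single bond, and C4-C8 drops to a single bond. S5-O1 is drawn single on both sides of the arrow. In the product, S5 and O1 bear no formal charge.

What does the product look like? Read round from S5, the new ring runs through O1, C8, C4 and C6 and back to S5. Sulfur and oxygen are neighbours in it, and each has only ring atoms as its partners.

Where do the groups end up? The isopropyl group stays on C6, which now stands between S5 and C4. The thiophene ring stays on C4, which now stands between C6 and C8. The two groups therefore sit on adjacent ring carbons, and each of these carbons keeps its one hydrogen. C8 remains a methylene, now between O1 and C4. The product is drawn with a defined configuration at C6 and at C4. The thiophene ring and the isopropyl group are drawn alike on both sides of the arrow.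

What shape do the reacting atoms take at the transition state? There they form a ring of five atoms, and the shape is endo.

Counted from the complex of the two partners, the energies are electronic, at B3LYP-D3(BJ)/def2-SVP in the gas phase; how far a bond has come is measured by the share made of its change in Wiberg bond order from end to end of the path. This step's barrier is 15.7 kcal/mol and its reaction energy -27.4 kcal/mol. The saddle point has C6-C4 at 2.34 Å (bond order 0.32) and O1-C8 at 1.96 Å (bond order 0.44). 39%: so far, on the mean, the two forming bonds have come at the saddle point; over 511 steps of the class, computed alike, the median is 37%, and the middle eight tenths run from 33% to 39%: this step lies at the upper edge of that span, within a point of its end. These steps split at their median reaction energy, -32.1 kcal/mol: the more downhill half has its saddle points at a median of 35%, the other half at 38%: in this class the bonds have come less far at the saddle points of the more downhill steps; this step is of the less downhill half. Its class beside two others computed alike, in the order of their median reaction energies; each gives that median and the median of how far the bonds have come at the saddle points: a 1,3-dipolar cycloaddition of a nitrile ylide to an imine, 35 steps: -56.2 kcal/mol, 26%; this step's class, 511 steps: -32.1 kcal/mol, 37%; a [2,3]-sigmatropic rearrangement of a propargylic sulfenate to an allenyl sulfoxide, 78 steps: +4.1 kcal/mol, 50%. In this step's class the bonds have come within 4 points of the class's median in eight of ten or more of the steps: so much to allow for on a next step of the class; less far the more downhill that next step is. A basis as small as def2-SVP describes oxidised sulfur poorly. On the same geometries the more reliable ωB97M-V/def2-TZVP gives this step a barrier of 23.9 kcal/mol and a reaction energy of -23.4 kcal/mol. At ωB97M-V/def2-TZVP the median reaction energy for this step's class would be about -28 kcal/mol in place of -32.1 kcal/mol. At ωB97M-V/def2-TZVP the median reaction energy for the [2,3]-sigmatropic rearrangement of a propargylic sulfenate to an allenyl sulfoxide would be about -4 kcal/mol in place of +4.1 kcal/mol, so over half of the steps counted for it are downhill, not uphill.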